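Question: for the ring closure of `C/[N:5]=[N+:7](\C)[N-:4]C(=O)CC#N` with `Br[C:9]#[CH:1]`, what barrier does each of the two orientations have, and what sets their transition states apart?

The first molecule is a chain of three nitrogen atoms, N5, N7 and N4. N5 carries a methyl group and a double bond to N7. The central N7 carries a second methyl group and a formal positive charge. The terminal N4 carries a formal negative charge and the cyanoacetyl group, bonded through its carbonyl carbon. The second molecule is an alkyne with bromine on C9 and hydrogen on C1. Each nitrogen end can bond to either alkyne carbon, so two orientations exist.

Path 1 is `C/[N:5]=[N+:7](\C)[N-:4]C(=O)CC#N.Br[C:9]#[CH:1]>>C[N:5]1[N:7](C)[N:4](C(=O)CC#N)[C:9](Br)=[CH:1]1`; it forms N5-C1 and N4-C9. Path 2 is `C/[N:5]=[N+:7](\C)[N-:4]C(=O)CC#N.Br[C:9]#[CH:1]>>C[N:5]1[N:7](C)[N:4](C(=O)CC#N)[CH:1]=[C:9]1Br`; it forms N5-C9 and N4-C1. Either product has a ring of five atoms: N5, N7, N4 and the two former alkyne carbons. Bromine stands beside N4 in the product of path 1 and beside N5 in the product of path 2.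

From these structures the forecaster reasoned that the dipole would donate into the alkyne. The forecaster thought that the acyl group would weaken N4 as a nucleophilic end, and that N5 should lead the attack. It reasoned that bromine would make C9 the most electrophilic alkyne carbon. The forecaster inferred that the best match would put N5 on C9 and N4 on C1. The forecaster argued that this pairing would also keep the acyl group beside the terminal hydrogen and away from bromine. Path 1 was thought to invert both the electronic match and this placement of the acyl group. The forecaster expected that path 2 would have the lower barrier, and it guessed a size for the gap.

What follows is electronic energy at ωB97M-V/def2-TZVP on geometries from B3LYP-D3(BJ)/def2-SVP in the gas phase wherever nothing else is named, with each barrier counted from the separated molecules. For the two barriers, the blind forecast that path 2 would have the lower barrier holds: the barrier in electronic energy above the separated molecules at ωB97M-V/def2-TZVP//B3LYP-D3(BJ)/def2-SVP in the gas phase on path 2, 10.9 kcal/mol, is lower than that on path 1, 13.0 kcal/mol. The blind forecast of 2.0 kcal/mol for the gap by which path 2 would lie below the other, both barriers taken in electronic energy above the separated molecules at ωB97M-V/def2-TZVP//B3LYP-D3(BJ)/def2-SVP in the gas phase, came out 0.1 kcal/mol too small, which counts as a hit.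

In the calculation, path 2 is favoured over path 1, of the paths computed, and the barrier in electronic energy above the separated molecules at ωB97M-V/def2-TZVP//B3LYP-D3(BJ)/def2-SVP in the gas phase of path 1 lies 2.1 kcal/mol above that of path 2.

What sets the two transition states apart? The new bonds at each saddle point come next. The charges are IAO charges and the bond orders are of Wiberg's kind, in the IAO basis, at B3LYP-D3(BJ)/def2-SVP. The transition state is early in both paths. Of the new bonds, N5-C1 stands at 32% of its change in bond order at the transition state of path 1, and N4-C9 stands at 25% of its change in bond order. Across the fork, N5-C9 stands at 29% of its change in bond order at the transition state of path 2, and N4-C1 stands at 30% of its change in bond order. N4-C1 and N5-C9 are about equally far along at the transition state of path 2.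

The charges are the next question. The two paths are about the same in the charge on N5 and the charge on N4, all at the transition state. The former alkyne carbons carry a charge of -0.21 e on C1 at the transition state of path 1 and a charge of -0.16 e on C9. The same two carbons carry a charge of -0.19 e on C9 at the transition state of path 2 and a charge of -0.18 e on C1.

For the finished rings, the reaction energy in electronic energy between the separate, relaxed molecules of the two sides at ωB97M-V/def2-TZVP//B3LYP-D3(BJ)/def2-SVP in the gas phase on path 2, -65.1 kcal/mol, is lower than that on path 1, -62.1 kcal/mol. A second pair of barriers stands beside the first: the barrier in electronic energy above the separated molecules at B3LYP-D3(BJ)/def2-SVP in the gas phase on path 2, 5.4 kcal/mol, is lower than that on path 1, 7.6 kcal/mol.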